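`Fc1c(F)c(F)c([N:1]=[N+:6]=[N-:5])c(F)c1F.CCS(=O)(=O)[C:2]#[N:4]`

What does the group on N1 of the azide do to the barrier and the transition state of its ring-forming addition to `CCS(=O)(=O)[C:2]#[N:4]`?

Both reactions use that same sulfonyl partner, with its ethyl group and its cyano carbon C2 triply bonded to N4, and both use an azide chain running N1, N6, N5. In both, N1-C2 forms and N5-N4 forms in the same step, as drawn here for the pentafluorophenyl member: `Fc1c(F)c(F)c([N:1]=[N+:6]=[N-:5])c(F)c1F.CCS(=O)(=O)[C:2]#[N:4]>>CCS(=O)(=O)[c:2]1[n:1](-c2c(F)c(F)c(F)c(F)c2F)[n:6][n:5][n:4]1`. Each product carries a five-membered ring of one carbon and four nitrogens, with the sulfonyl group on the carbon and the aryl group on one nitrogen.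

The one difference is the aryl group: `[N-:5]=[N+:6]=[N:1]c1c(F)c(F)c(F)c(F)c1F` carries pentafluorophenyl and `[N-:5]=[N+:6]=[N:1]c1ccc(F)cc1` carries 4-fluorophenyl. That group sits directly on N1, an atom that gains a bond in the step. Both rings have a fluorine opposite the carbon bonded to N1; the other four ring positions bear fluorine in the pentafluorophenyl member and hydrogen in the 4-fluorophenyl member.

Two questions are open. Does the barrier differ between the two groups, and in which direction? And does any difference show at N1-C2, beside the group, or at N5-N4, at the other end of the azide chain?

For the energies, unless the sentence names something else, read every energy as electronic energy at ωB97M-V/def2-TZVP on geometries from B3LYP-D3(BJ)/def2-SVP in the gas phase and every barrier as measured from the separated molecules. Going from the pentafluorophenyl member to the 4-fluorophenyl member raises the barrier in electronic energy above the separated molecules at ωB97M-V/def2-TZVP//B3LYP-D3(BJ)/def2-SVP in the gas phase by 1.2 kcal/mol, from 15.8 kcal/mol to 17.0 kcal/mol.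

Now the two transition states. The bond orders are of Wiberg's kind, in the IAO basis, at B3LYP-D3(BJ)/def2-SVP. In the calculation, the transition state is early in both members. N1 carries the group. The optimised structures have 1.86 Å for N1-C2 and 2.27 Å for N5-N4 at the transition state of the pentafluorophenyl member, against 1.87 Å for N1-C2 and 2.22 Å for N5-N4 at the transition state of the 4-fluorophenyl member. The two members are about the same in the N1-C2 distance, the share of its change in bond order that N1-C2 has made and the share of its change in bond order that N5-N4 has made, all at the transition state.

What remains is N5-N4, where N5 is the end nitrogen of the azide chain and N4 the nitrogen of the cyano group. Here N5-N4 at the transition state of the pentafluorophenyl member, 2.27 Å, is longer than that bond at the transition state of the 4-fluorophenyl member, 2.22 Å.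

The step ends at `CCS(=O)(=O)c1nnnn1-c1c(F)c(F)c(F)c(F)c1F` and `CCS(=O)(=O)c1nnnn1-c1ccc(F)cc1`, and the reaction energy in electronic energy between the separate, relaxed molecules of the two sides at ωB97M-V/def2-TZVP//B3LYP-D3(BJ)/def2-SVP in the gas phase for the pentafluorophenyl member, -36.2 kcal/mol, is higher than that for the 4-fluorophenyl member, -37.9 kcal/mol.

A second pair of barriers stands beside the first: the barrier in electronic energy above the separated molecules at B3LYP-D3(BJ)/def2-SVP in the gas phase for the pentafluorophenyl member, 8.6 kcal/mol, and that for the 4-fluorophenyl member, 8.9 kcal/mol, are about the same.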